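One look at `CN[C:2](=O)[CH2:8][CH:3](N)[C:7](=O)O>>N[CH:3]=[CH2:8].CN[C:2](=O)[C:7](=O)O`: one molecule goes in, two come out. The forecaster thought at once of a unimolecular fragmentation.

I read the labels and commit to them. C7 is the carboxyl carbon, and it is bonded to C3. C3 also carries the amine and is bonded to the methylene carbon C8. C8 is bonded to C2, the amide carbon. That is the chain. Three bonds are in play as drawn: C7-C2 forms, C3-C7 breaks, C8-C2 breaks. C3-C8 rises to a double bond. One product keeps C3 and C8 with the amine. The other keeps C2 and C7, now joined. The reacting atoms C7, C3, C8 and C2 form a ring of four atoms at the transition state.

Now the forecast, step by step. The forecaster pictured the carboxyl group moving from C3 to C2 across the methylene. It reasoned that a shift through such a ring would be electronically unfavourable for a thermal process. The forecaster judged that the amine on C3 could push electron density into the growing double bond. It thought the electrophilic amide carbon C2 could accept C7. The forecaster expected this help to stay modest. It reasoned that the bonds to be cut would be strong unactivated single bonds. It thought the new link between two carbonyl carbons would bring no strong stabilisation. The barrier should therefore stand well above typical pericyclic values.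

The forecaster then turned to the geometry. It reasoned that C3-C7 would break and C7-C2 would form at the same migrating carbon. It assumed both would be the same kind of carbon-carbon connection. C3-C7 should be stretched, and C7-C2 should be somewhat longer. The forecaster concluded that the transition state would be central.

Now the calculation. I start with the bond that must close. The optimised structures hold a C7-C2 distance of 1.54 Å at the product end of the path and a C7-C2 distance of 1.86 Å at the transition state. The forecast of 2.15 Å for C7-C2 came out 0.29 Å too long.

Next, the bond that must open. I start from a C3-C7 distance of 1.53 Å at the reactant end of the path and arrive at a C3-C7 distance of 2.38 Å at the transition state. The forecast of 2.10 Å for C3-C7 came out 0.28 Å too short.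

The third bond remains. I start from a C8-C2 distance of 1.52 Å at the reactant end of the path and arrive at a C8-C2 distance of 1.56 Å at the transition state.

Distances done, I ask how far each bond has come. The charges are IAO charges and the bond orders are of Wiberg's kind, in the IAO basis. I begin with the carbon in motion, which runs from C7 with a charge of 0.50 e at the reactant end of the path to C7 with a charge of 0.34 e at the transition state. Its old partner goes from C3 with a charge of -0.03 e at the reactant end of the path to C3 with a charge of 0.12 e at the transition state.

Now the bonds themselves. The three carry a bond order of 0.52 for C7-C2, a bond order of 0.16 for C3-C7 and a bond order of 0.87 for C8-C2. The fourth bond on my list carries a bond order of 1.06 for C3-C8. C7-C2 stands at 59% of its change in bond order, and C3-C7 stands at 83% of its change in bond order. C8-C2 stands at 10% of its change in bond order. On average the three forming and breaking bonds stand at 51% of their change in bond order. The blind forecast that the transition state would be central holds: the transition state is central.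

What of the sequence? Along the path C3-C7 changes before C8-C2, and along the path C8-C2 lags behind C7-C2. Along the path the bonds change in one stage.

Energy is all that is left. What follows is electronic energy at B3LYP-D3(BJ)/def2-SVP in the gas phase wherever nothing else is named, with each barrier counted from the minimum at the reactant end of the path. The step carries a reaction energy in electronic energy between the minima at the two ends of the path at B3LYP-D3(BJ)/def2-SVP in the gas phase that comes to 11.3 kcal/mol.

Now the climb. The calculation gives a barrier in electronic energy above the minimum at the reactant end of the path at M06-2X/def2-TZVP//B3LYP-D3(BJ)/def2-SVP in the gas phase that comes to 80.8 kcal/mol. Next stands a barrier in electronic energy above the minimum at the reactant end of the path at ωB97M-V/def2-TZVP//B3LYP-D3(BJ)/def2-SVP in the gas phase that comes to 80.6 kcal/mol. And I arrive at a barrier in electronic energy above the minimum at the reactant end of the path at B3LYP-D3(BJ)/def2-SVP in the gas phase that comes to 77.8 kcal/mol. The blind forecast of 68.0 kcal/mol for the barrier in electronic energy above the minimum at the reactant end of the path at B3LYP-D3(BJ)/def2-SVP in the gas phase came out 9.8 kcal/mol too low.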